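Two hydrogens crossing at once around a ring: that was what the forecaster pictured on seeing the structures. The drawn reaction is `[OH:1][CH3:8].N[C:6]#[CH:4]>>[O:1]=[CH2:8].N[CH:6]=[CH2:4]`, and partner A is `[CH3:8][OH:1]`, which bears O1, C8, H1 and H8, and partner B is `[CH:4]#[C:6]N`, which bears C4 and C6. Read off the drawing, O1-H1 breaks and H1-C4 forms, C8-H8 breaks and H8-C6 forms. C8-O1 rises to a double bond, while C6-C4 drops to a double bond. The six reacting atoms close a ring of six at the transition state.

What would one have to know to name a barrier from this alone? The forecaster reasoned that two bonds to hydrogen must be weakened at once, so the cost should be felt. It reasoned that the amino nitrogen would push its lone pair toward C4, and that C4 should then accept the hydroxyl hydrogen as a proton. The forecaster thought that C6 would suit a hydride from the methyl carbon. It reasoned that the two transfers would carry complementary polarity, which should ease the climb. The forecaster held that breaking a bond from carbon to hydrogen in such a ring would still keep the climb demanding.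

And where on the path would the saddle point lie? The forecaster argued that reducing a triple bond should release energy beyond what the oxidation of the alcohol costs, so the transition state would be pulled toward the reactants. It reasoned that the hydride transfer would trail the proton transfer, so that C8-H8 should be moderately stretched and H8-C6 still rather long.

Now the geometry, which has to be known before any of this can be weighed. The calculation gives, at the saddle point, 1.55 Å for H8-C6 and 1.30 Å for H1-C4 and 1.23 Å for C8-H8 and 1.26 Å for O1-H1 at the transition state. For reference, the calculation gives C8-H8 measuring 1.11 Å at the reactant end of the path and H8-C6 measuring 1.10 Å at the product end of the path.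

How far has each bond changed? A definition is needed: by bond order is meant the Wiberg bond order in the IAO basis, by charge the IAO charge, at B3LYP-D3(BJ)/def2-SVP. On that measure the calculation finds that O1-H1 has made 54% of its change in bond order at the transition state and that H1-C4 has made 53% of its change in bond order. For the other hydrogen it finds that C8-H8 has made 31% of its change in bond order and that H8-C6 has made 30% of its change in bond order. Over the ring, on average the four forming and breaking bonds stand at 42% of their change in bond order, and the path runs in one stage.

How high is the saddle point? The convention stands ahead of the energies: what follows is electronic energy at ωB97M-V/def2-TZVP on geometries from B3LYP-D3(BJ)/def2-SVP in the gas phase wherever nothing else is named, with each barrier counted from the separated molecules. The calculation gives a barrier of 35.6 kcal/mol in electronic energy above the separated molecules at ωB97M-V/def2-TZVP//B3LYP-D3(BJ)/def2-SVP in the gas phase. For the whole step it gives a reaction energy of -25.4 kcal/mol in electronic energy between the separate, relaxed molecules of the two sides at ωB97M-V/def2-TZVP//B3LYP-D3(BJ)/def2-SVP in the gas phase. How far does the answer depend on the method? According to the calculation, the same saddle point gives a barrier in electronic energy above the separated molecules in the gas phase of 24.2 kcal/mol at B3LYP-D3(BJ)/def2-SVP, 37.2 kcal/mol at M06-2X/def2-TZVP and 35.6 kcal/mol at ωB97M-V/def2-TZVP.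

What goes into that height? In the calculation, the 43.6 kcal/mol of electronic energy to distort partner A, the 19.8 kcal/mol of electronic energy to distort partner B and the electronic interaction energy of -39.2 kcal/mol between them add up to the barrier of 24.2 kcal/mol in electronic energy above the separated molecules at B3LYP-D3(BJ)/def2-SVP in the gas phase.

The verdicts remain, item by item. On the height: the blind forecast of 38.0 kcal/mol for the barrier in electronic energy above the separated molecules at ωB97M-V/def2-TZVP//B3LYP-D3(BJ)/def2-SVP in the gas phase came out 2.4 kcal/mol too high. On the forming bond of the methyl hydrogen: the blind forecast of 1.50 Å for H8-C6 at the transition state came out 0.05 Å too short, which counts as a hit. On the breaking bond of that hydrogen: the forecast of 1.32 Å for C8-H8 came out 0.09 Å too long, which counts as a hit. On the place of the saddle point along the path: the blind forecast that the transition state would be central holds: the transition state is central.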